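`C[C:8](O)=[O:2].C/[CH:3]=[CH:1]/O`

Four atoms, C8, O2, C3 and C1, make up the ring at the saddle point in which the bonds of this step change: `C[C:8](O)=[O:2].C/[CH:3]=[CH:1]/O>>C[C:8]1(O)[O:2][CH:3](C)[CH:1]1O`. The steps classed with this one are steps that start from two molecules, taken from a public data set and computed anew; they share one pattern of bonds with it: a carbon-carbon bond forms, a carbon-oxygen bond forms, a carbon-carbon double bond becomes a single bond and a carbon-oxygen double bond becomes a single bond. Membership goes by the changing bonds and by which of them share an atom, not by what else the molecules bear; the largest member has 10 non-hydrogen atoms.

One molecule is acetic acid, `C[C:8](=[O:2])O`. Its acid carbon is C8, which carries a methyl group and a hydroxyl group and has a double bond to the carbonyl oxygen O2. The other molecule is the enol `C/[CH:3]=[CH:1]/O`. Its two alkene carbons are C1 and C3: C1 carries a hydroxyl group and one hydrogen, and C3 carries a methyl group and one hydrogen. The acid carbon C8 meets the enol carbon that bears the hydroxyl group, and C8-C1 forms. The carbonyl oxygen O2 meets the enol carbon that bears the methyl group, and O2-C3 forms. C1-C3 drops to a single bond, and C8-O2 drops to a single bond. The two new bonds close a ring in the product, `C[CH:3]1[O:2][C:8](C)(O)[CH:1]1O`, with O2 as its one oxygen. C8 now bears the methyl group, the hydroxyl group, O2 and C1. O2 links C8 and C3. C1 bears its hydroxyl group and hydrogen along with C8 and C3, and C3 bears its methyl group and hydrogen along with O2 and C1.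

In this class two molecules meet at the saddle point; level, geometries and harmonic frequencies: B3LYP-D3(BJ)/def2-SVP; ideal gases, 298.15 K, 1 atm each; barriers count from the separated molecules. To the electronic barrier are added the changes in zero-point energy and thermal enthalpy and the entropy term, which is minus the temperature times the change in entropy. This step's barrier: 63.8 kcal/mol in electronic energy, 76.9 kcal/mol in free energy; the correction is +13.1 kcal/mol. The entropy term alone comes to +13.8 kcal/mol: at the saddle point two molecules move as one unit, and free motion has turned into vibration. 181 of this class's steps give a median correction of +13.7 kcal/mol; their middle four fifths span +12.1 kcal/mol to +15.3 kcal/mol; the step told here lies inside that range. Adding 13.7 kcal/mol to the electronic barrier of each of these steps gave the one in free energy to within 1.6 kcal/mol in at least four cases in five: the margin to keep. Tried on this step: 63.8 kcal/mol and 13.7 kcal/mol add up to 77.5 kcal/mol; the calculation gives 76.9 kcal/mol: 0.6 kcal/mol off, inside the margin.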